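Start with the bonds: in `c1n[cH:2][n:5][n:6][cH:8]1.CCO[C:1]#[CH:7]>>CCO[c:1]1[cH:2]nc[cH:8][cH:7]1.[N:6]#[N:5]`, which ones, by their labels, have to be made and broken? The step drawn here, read from left to right, is a Diels-Alder reaction of a triazine or pyridazine with an alkyne in which dinitrogen leaves in the same kinetic step. From the saddle point the path followed at this level leads down to the aromatic ring and dinitrogen and passes the bicyclic adduct's geometry without stopping at a minimum. You make C8-C7 and C2-C1, and you break C8-N6 and N5-C2. What are the molecules on the left? The triazine is a six-membered ring with three nitrogen atoms. In it N5 and N6 are neighbours, N6 is bonded to C8, N5 to C2, and the third nitrogen, which has no label, stands next to C2. Its partner is ethoxyethyne, an alkyne with a triple bond between C1 and C7. What sits at the reacting atoms? C1 carries the ethoxy group through its oxygen, while C7, C2 and C8 each carry one hydrogen. And the right side? Two molecules stand there. One is dinitrogen, made of N6 and N5 alone, joined by a triple bond. The other is an ethoxypyridine, and you can read its ring with me: the unlabelled nitrogen is bonded to C2, C2 to C1, C1 to C7, C7 to C8, and C8 to the unlabelled carbon of the triazine, which closes the ring on that nitrogen. One set of geometries, optimised at B3LYP-D3(BJ)/def2-SVP, serves both levels; a reaction energy is the difference between the separate, relaxed molecules of the two sides; all energies are electronic energies in the gas phase. For this step the calculation gives a reaction energy of -107.3 kcal/mol at B3LYP-D3(BJ)/def2-SVP and of -109.3 kcal/mol at ωB97M-V/def2-TZVP: a shift of -2.0 kcal/mol. Within the class, over 156 counted steps, the median shift is -2.1 kcal/mol and eight of ten fall between -3.2 kcal/mol and -1.1 kcal/mol; this step, one of those counted, lies inside that span. For a further step in this class, take 2.1 kcal/mol off its reaction energy at B3LYP-D3(BJ)/def2-SVP to estimate the one at ωB97M-V/def2-TZVP, usually to within 1.1 kcal/mol, as far as that span reaches from the median; the margin is on the shift between the two levels alone, not on how accurate either level is. Applied to this step, the rule turns -107.3 kcal/mol into -109.4 kcal/mol (less 2.1 kcal/mol); the value computed at ωB97M-V/def2-TZVP is -109.3 kcal/mol; 0.1 kcal/mol apart, inside the margin.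

How often such an estimate holds was counted on some computed cases of the class; for further cases it may hold less often.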